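Which bonds are made and broken in the step `c1coc(N2[CH2:3][CH:1]=[CH:4][CH2:5]2)c1>>c1coc(-n2[cH:3][cH:1][cH:4][cH:5]2)c1.[H][H]`, and what are the molecules on its two sides? H3-H5 has to be made, while H3-C3 and C5-H5 have to be broken. The step drawn here, read from left to right, is a loss of dihydrogen from a five-membered ring (a 1,4-elimination across the ring). The left side holds one molecule, `[CH:4]1=[CH:1][CH2:3]N(c2ccco2)[CH2:5]1`: a five-membered ring of one nitrogen and four carbons, running C3, C1, C4, C5 from the nitrogen back to the nitrogen, with a furan ring attached to that nitrogen through the furan carbon next to the furan oxygen. The one carbon-carbon double bond of this ring is C1-C4, and C3 and C5, the two ring carbons bonded to nitrogen, are methylene carbons. Each of them bears two hydrogens in the reactant, H3 being one of the pair on C3 and H5 one of the pair on C5, and each bears one hydrogen in the product. The right side holds two molecules: `c1coc(-n2[cH:3][cH:1][cH:4][cH:5]2)c1`, a pyrrole ring bearing the furan ring on its nitrogen, and dihydrogen, `[H][H]`. Within the five-membered ring, C3-C1 rises to a double bond, C4-C5 rises to a double bond, and C1-C4 drops to a single bond. Energies, geometries and harmonic frequencies alike come from B3LYP-D3(BJ)/def2-SVP, gas phase; in this class one molecule becomes two; both reaction energies are differences between the separate, relaxed molecules of the two sides, product side less reactant side. The electronic reaction energy of this step, 10.4 kcal/mol, becomes 2.8 kcal/mol with zero-point energy: the correction amounts to -7.6 kcal/mol. Every vibration keeps some energy even at absolute zero, its zero-point energy; one molecule ends as two, so some vibrations have turned into free motion, and the product side holds less zero-point energy. Across all classes, over 8,144 computed steps in which one molecule becomes two (none larger than 24 non-hydrogen atoms), the median correction is -3.8 kcal/mol, four in five from -5.0 kcal/mol to -2.4 kcal/mol; for a step whose class is not counted, that gives: electronic reaction energy less 3.8 kcal/mol, margin 1.4 kcal/mol. Narrowed to this class (210 counted steps) the median correction is -7.7 kcal/mol and four in five fall between -8.9 kcal/mol and -7.6 kcal/mol; this step lies at the upper end of that range. The finer rule puts the reaction energy with zero-point energy of a further step of the class at its electronic reaction energy less 7.7 kcal/mol, margin 1.2 kcal/mol, that range's farthest reach from its median; it is the correction's spread that the margin measures: how accurate the reaction energy is at this level is another matter. This step by the coarser rule: 6.6 kcal/mol, against 2.8 kcal/mol from the calculation, a gap of 3.8 kcal/mol, outside that rule's margin of 1.4 kcal/mol. By the class's rule the estimate is 10.4 kcal/mol less 7.7 kcal/mol, or 2.7 kcal/mol: a gap of 0.1 kcal/mol to the computed 2.8 kcal/mol, inside that rule's margin of 1.2 kcal/mol; on this step the class's rule is the closer of the two.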